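`COC(OC)[C:9](=[C:2]=[O:7])[C:6](C)=[O:8].FC(F)(F)[CH:4]=[O:5]`

Next to the reacting atoms the structures as drawn show three groups: a dimethoxymethyl group on C9, a methyl group on C6 and a trifluoromethyl group on C4. The step is drawn as `COC(OC)[C:9](=[C:2]=[O:7])[C:6](C)=[O:8].FC(F)(F)[CH:4]=[O:5]>>COC(OC)[C:9]1=[C:6](C)[O:8][C@@H:4](C(F)(F)F)[O:5][C:2]1=[O:7]`. In the ketene, C2 is the central carbon between C9 and O7, and C6 bears O8, while in the aldehyde C4 is double-bonded to O5. Two bonds form, O8-C4 and C2-O5. C6-C9 rises to a double bond, and O8-C6, C9-C2 and C4-O5 each drop to a single bond. The product as drawn holds a six-membered ring.

The step drawn here, read from left to right, is a [4+2] cycloaddition of an alpha-oxoketene with a carbonyl compound to a 1,3-dioxin-4-one.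

The drawing fixes which bonds change and leaves open how high the climb is and how the path runs. The forecaster reasoned that C2 would be strongly electrophilic and open to attack by the lone pair of O5. The forecaster judged O8 a weak nucleophile and C4 an aldehyde carbon made very electrophilic by the trifluoromethyl group. From these structures one would expect C2-O5 to lead and O8-C4 to lag. The forecaster pictured a single stage with one transition state and no hidden intermediate. The forecaster concluded that the transition state would be early, with the leading bond still long and the trailing one only begun. The forecaster reasoned that the electron-poor aldehyde and the weakened O5 nucleophile would both bear on the barrier above the complex.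

Now to the calculation. What follows is electronic energy at B3LYP-D3(BJ)/def2-SVP in the gas phase wherever nothing else is named, with each barrier counted from the complex of the two partners. Charges are IAO charges and bond orders are Wiberg bond orders in the IAO basis. The pairs to watch are O8 with C4 and C2 with O5: 3% into the stretch of the path in which the bonds change, the electronic energy at B3LYP-D3(BJ)/def2-SVP in the gas phase stands at 4.4 kcal/mol above the complex of the two partners; O8-C4 is 2.27 Å long (bond order 0.11), C2-O5 is 2.63 Å long (0.02).

Where does the transition state lie on this stretch? The transition state comes at 50% of the stretch of the path in which the bonds change. The blind forecast that the transition state would be early holds: judged by how far the bond changes have come, the transition state is early. At that saddle point the calculation gives a 7.1 kcal/mol barrier in electronic energy above the complex of the two partners at B3LYP-D3(BJ)/def2-SVP in the gas phase. Beside it stands a 9.7 kcal/mol barrier in electronic energy above the complex of the two partners at ωB97M-V/def2-TZVP//B3LYP-D3(BJ)/def2-SVP in the gas phase. On the height of the barrier, the blind forecast of 10.0 kcal/mol for the barrier in electronic energy above the complex of the two partners at B3LYP-D3(BJ)/def2-SVP in the gas phase lies 2.9 kcal/mol over the calculated value.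

Do the two new bonds change together or one after the other? The blind forecast that C2-O5 would change before O8-C4 along the path has the numbers leaning against it: they put O8-C4 ahead early in the stretch, though not by enough on every measure for a firm call. As for the form of the path, the forecast that the path would run in one stage holds: the path runs in one stage.

For O8-C4 and C2-O5 once more, 98% into the stretch of the path in which the bonds change, the electronic energy at B3LYP-D3(BJ)/def2-SVP in the gas phase stands at 15.8 kcal/mol below the complex of the two partners; O8-C4 is 1.44 Å long (bond order 0.89), C2-O5 is 1.45 Å long (0.86). The point at 98% of that stretch is not the path's end: its energy stands 4.8 kcal/mol above the minimum at the product end of the path. The step carries a -20.6 kcal/mol reaction energy in electronic energy between the minima at the two ends of the path at B3LYP-D3(BJ)/def2-SVP in the gas phase.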